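`[Pd+:3]<-1<-2(<-[P:1](C)(CC[P:4]1(C)C)C)(<-[CH2:5]=[CH:2]2C(=O)OC)[c:6]1csc(S(=O)(=O)Nc2c(OC)nccn2)c1Cl`

Start with what stays put on both sides: the thiophene ring with its chlorine, the sulfonyl-linked aminopyrazine with its methoxy group, the methyl ester, and the phosphorus chelate on Pd3. Here is the whole step, start to end: `[Pd+:3]<-1<-2(<-[P:1](C)(CC[P:4]1(C)C)C)(<-[CH2:5]=[CH:2]2C(=O)OC)[c:6]1csc(S(=O)(=O)Nc2c(OC)nccn2)c1Cl>>[Pd+:3]<-1<-2<-3(<-[P:4](CC[P:1]3(C)C)(C)C)[C@@H:2]([CH2:5][c:6]13[cH]2sc(S(=O)(=O)Nc1c(nccn1)OC)c3Cl)C(OC)=O`. In kind, the step is an insertion of an alkene into a bond between cationic palladium and an aryl carbon. As drawn, C6-C5 forms, Pd3-C5 breaks, Pd3-C6 loosens, C2-C5 drops from a double to a single bond and Pd3-C2 goes from a dative to a single bond. The origin of structures and energies is OrbMol v2, a neural network potential. Now read the metal. The ligands on Pd3 at the start include bis(dimethylphosphino)ethane. Pd3 also holds the thiophene through C6 and the acrylate side-on through its alkene carbons C2 and C5. The system carries one positive charge in all, with no counterion. On Pd3, C6 lies opposite P1 at the start and C2 opposite P4 at the end, and no rearranged form was computed. At the start the alkene already lies near the plane of the other ligands, and the cost of turning it from an upright form is not counted. The ring that moved stays on Pd3 at the end, side-on through C6 and its neighbour.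

The forecaster was given the drawing, the kind of step, the method and a note on the starting form, but no number. The forecaster read the chelate as compact and strongly donating, with a narrow bite, and looked for little steric push from the methyl groups and little of the acceleration a bulky, wide-angle ligand gives. With scarcely any rotation left to pay for, it assigned most of the barrier to real bond reorganisation. It reasoned that the polarised, electron-poor acrylate sent C6 onto the unsubstituted terminus C5 and left the metal on C2, beside the ester, and it judged that cationic palladium and a group migrating through its pi system suggested a modest climb. It then nudged that estimate upward for the chlorine beside C6 and the electron-withdrawing sulfonyl-bearing thiophene, reasoning that the first twisted the ring and crowded the site and the second made C6 a poorer migrating group. For the saddle point it pictured an early-to-middle arrangement, with the metal-to-ring bond only a little stretched as the ring kept its pi contact with the metal. At the end, the forecaster judged that trading a pi bond for a carbon-carbon sigma bond promised a solid downhill step, trimmed because the side-on hold of the ring was weaker than a full ligand.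

First, the forming bond. At the transition state C6-C5 stands at 2.00 Å; it is 2.75 Å in the reactant form and 1.51 Å in the product form. The forecast of 2.02 Å for C6-C5 at the transition state ended up 0.02 Å too long. Next, the metal's hold on the ring. Pd3-C6 is 2.05 Å in the reactant form and 2.12 Å in the transition state. For Pd3-C6 at the transition state the guess came to 2.13 Å, 0.01 Å too long. Then the alkene carbons. At the saddle point Pd3-C5 measures 2.38 Å; it is 2.35 Å in the reactant form and 2.72 Å in the product form. Pd3-C2 is 2.15 Å at the saddle point and 2.09 Å in the product form. C2-C5 goes from 1.36 Å in the reactant form to 1.43 Å in the transition state and to 1.53 Å in the product form. The angle C6-Pd3-C2 goes from 106° in the reactant form to 89° in the transition state. Last of the geometry, the chelate. At the transition state Pd3-P1 measures 2.28 Å; it is 2.34 Å in the reactant form and 2.24 Å in the product form. In the reactant form Pd3-P4 is 2.25 Å, at the saddle point 2.28 Å, in the product form 2.35 Å.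

OrbMol v2 imitates ωB97M-V/def2-TZVPD; a small network trained at this level on like steps corrected its electronic energies. Now for the energies. The scale is gas-phase electronic energy, from the starting minimum, except where stated. The step has to clear an activation barrier of 9.5 kcal/mol in electronic energy. The path began from one starting conformer. For the barrier in electronic energy the forecast stood at 14.0 kcal/mol, 4.5 kcal/mol too high. The same saddle point carries an activation barrier of 10.3 kcal/mol in free energy (298 K, one atmosphere, low modes treated after Grimme). The thermal terms stem from the potential without the correction. The end lies 15.6 kcal/mol below the start in electronic energy. The guess for end minus start in electronic energy, -16.0 kcal/mol, was 0.4 kcal/mol too low. Seen from the end, the saddle point stands at 25.1 kcal/mol in electronic energy for the reverse step. In free energy at 298 K the end lies at -13.4 kcal/mol against the start. The earlier and later steps of the cycle were not calculated.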